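Before any energy is trusted, what can be read off `[CH:6]#[N+:5][CH2-:3].COC(=O)O[CH:7]=[CH2:8]>>COC(=O)O[C@H:7]1[CH2:3][N:5]=[CH:6][CH2:8]1`? C6 bears a hydrogen and is bonded to N5. C3 is a methylene end on the other side of N5. C7 bears the carbonate oxygen, and C8 is the methylene end of the double bond. Two bonds must form, C6-C8 and C3-C7, and the ring closes through N5, while C8-C7 drops to a single bond and N5-C6 drops from a triple to a double bond. In `[CH2-:3][N+:5]#[C:6]CC`, an ethyl group stands on C6 in place of that hydrogen, and the alkene partner is unchanged. The varied group therefore sits directly on an atom that takes a new bond.

From these structures the forecaster reasoned that the ethyl group would donate into C6 and make it a weaker electrophile toward C8. The forecaster argued that the ethyl group would also stand where C8 must approach. The forecaster mistakenly held that bending of the dipole should swing that group toward the alkene, when such bending tips it away, and so expected added distortion and repulsion. The forecaster judged that the C3-C7 side would contribute no difference. The forecaster concluded that the hydrogen member would have the lower barrier, and it reasoned that these two penalties would set the size of the gap.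

Here the level is ωB97M-V/def2-TZVP//B3LYP-D3(BJ)/def2-SVP in the gas phase, energies are told in electronic energy and a barrier is measured from the separated molecules, save where something else is named. The blind forecast that the hydrogen member would have the lower barrier does not hold: the barrier in electronic energy above the separated molecules at ωB97M-V/def2-TZVP//B3LYP-D3(BJ)/def2-SVP in the gas phase for the hydrogen member, 7.4 kcal/mol, is higher than that for the ethyl member, 5.7 kcal/mol. As for the size of the gap, the blind forecast of 2.5 kcal/mol for the gap by which the hydrogen member would lie below the other, both barriers taken in electronic energy above the separated molecules at ωB97M-V/def2-TZVP//B3LYP-D3(BJ)/def2-SVP in the gas phase, came out 4.2 kcal/mol too large.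

What separates the two barriers, counted from the hydrogen member? The barrier in electronic energy above the separated molecules at ωB97M-V/def2-TZVP//B3LYP-D3(BJ)/def2-SVP in the gas phase of the ethyl member lies 1.7 kcal/mol below that of the hydrogen member.

Each forming bond now has to be inspected at the transition state, one at a time. With progress in view, by bond order is meant the Wiberg bond order in the IAO basis, at B3LYP-D3(BJ)/def2-SVP. The ethyl group stands on C6. The bond to ask about is C6-C8. Has it shifted between the members? The two members are about the same in the C6-C8 distance, the share of its change in bond order that C6-C8 has made and the share of its change in bond order that C3-C7 has made, all at the transition state.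

Within each member, which of the two new bonds is the shorter? C6-C8 at the transition state of the hydrogen member, 2.38 Å, is shorter than C3-C7, 2.45 Å, and C6-C8 at the transition state of the ethyl member, 2.40 Å, is shorter than C3-C7, 2.50 Å.

Length is one measure, and progress is another, so does a gap in length mean a gap in progress? At the transition state of the hydrogen member, C6-C8 and C3-C7 are about equally far along, and C6-C8 and C3-C7 are about equally far along at the transition state of the ethyl member.

Between the members, what remains to be checked for C3-C7 is its length. C3-C7 at the transition state of the hydrogen member, 2.45 Å, is shorter than that bond at the transition state of the ethyl member, 2.50 Å.

Where on the path does the saddle point stand? The transition state is early in both members.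

And where does the step end? The reaction energy in electronic energy between the separate, relaxed molecules of the two sides at ωB97M-V/def2-TZVP//B3LYP-D3(BJ)/def2-SVP in the gas phase for the hydrogen member, -78.2 kcal/mol, is higher than that for the ethyl member, -80.5 kcal/mol.

One check remains: how do the two barriers look at the level of the geometries? The barrier in electronic energy above the separated molecules at B3LYP-D3(BJ)/def2-SVP in the gas phase for the ethyl member, 2.9 kcal/mol, is lower than that for the hydrogen member, 4.8 kcal/mol.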